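`CC(=O)[C:9]#[N+:4][O-:5].CC(C)/[CH:8]=[CH:2]/[N+](=O)[O-]`

Five atoms make up the ring in which the bonds change: C9, N4 and O5 on one side, C8 and C2 on the other. The three-atom side is a nitrile oxide, `CC(=O)[C:9]#[N+:4][O-:5]`. Its carbon, C9, is triple-bonded to N4, and N4 carries a single bond to O5; as drawn, N4 has the positive formal charge and O5 the negative one. C9 also bears an acetyl group, the one substituent on this molecule. The two-atom side is a nitroalkene, `CC(C)/[CH:8]=[CH:2]/[N+](=O)[O-]`. C8 and C2 are joined by a double bond, and each has one hydrogen. C8 bears an isopropyl group, C2 bears a nitro group, and these two groups are drawn on opposite sides of the double bond.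

When the two molecules join, two new bonds form, C9-C8 and O5-C2. At the same atoms, C9-N4 goes from a triple bond to a double bond, and C8-C2 drops to a single bond. The product is `CC(=O)[C:9]1=[N:4][O:5][C@@H:2]([N+](=O)[O-])[C@@H:8]1C(C)C`. Nothing leaves: every atom of both molecules is still there. Its ring runs from C9 to N4, on to O5, then to C2 and C8, and back to C9. N4 and O5 no longer carry formal charges as drawn. The acetyl group stays on C9, now a ring carbon with a double bond to nitrogen. The isopropyl group stays on C8, the ring neighbour of C9. The nitro group stays on C2, the ring carbon bonded to oxygen, and it is drawn unchanged. C2 and C8 each keep their hydrogen, and both are drawn as stereocentres.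

For this reaction's class there is a card, counted over 37 reactions that we computed ourselves; as drawn, each is a 1,3-dipolar cycloaddition of a nitrile oxide to an alkene, and each has a path that joins its two ends; all of them pair a nitrile oxide with an (E)-1,2-disubstituted alkene, come from parent structures in which the group on the nitrile oxide's carbon and the (E) group on the beta carbon of the nitroalkene are varied, and have 13 to 16 non-hydrogen atoms in all. A barrier counts from the separated molecules; all energies are electronic, at ωB97M-V/def2-TZVP//B3LYP-D3(BJ)/def2-SVP in the gas phase. The card's median barrier is 11.5 kcal/mol, and eight of ten of its barriers lie between 8.7 kcal/mol and 14.1 kcal/mol. With each member left out in turn, the median of the others misses its barrier by 1.8 kcal/mol on the mean and comes within two kcal/mol for 65% of them. Left out in its turn, this reaction is given 11.5 kcal/mol. The barrier from the calculation itself is 9.4 kcal/mol. Against the card's middle eight tenths this barrier lies inside the span. The estimate is 2.1 kcal/mol too high; this miss is about as large as the card's mean error, 1.8 kcal/mol. At the saddle point, for C9-C8 the card's middle eight tenths run from 2.10 Å to 2.23 Å, the card's estimate is 2.19 Å, the calculated length 2.11 Å; for O5-C2 the card's middle eight tenths run from 2.22 Å to 2.42 Å, the card's estimate is 2.31 Å, the calculated length 2.45 Å. As judged by how far its bonds have changed, the saddle point is early.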